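`C/[N:4]=[CH:1]/[C:3]([N+](=O)[O-])=[CH:9]\[O:2][C:5](C)=O>>C[N:4](/[CH:1]=[C:3](/[N+](=O)[O-])[CH:9]=[O:2])[C:5](C)=O`

`C/[N:4]=[CH:1]/[C:3](Cl)=[CH:9]\[O:2][C:5](C)=O>>C[N:4](/[CH:1]=[C:3](/Cl)[CH:9]=[O:2])[C:5](C)=O`

One class holds both reactions shown: taken from left to right as drawn, either one is a 1,5-shift of an acyl group from oxygen to nitrogen.

The nitro member carries a nitro group on C3 where the chloro member carries a chlorine atom; this is the one group changed between the two. The left-hand side of each reaction is an open chain: N4, which bears a methyl group, is double-bonded to C1, C1 is joined to C3, C3 is double-bonded to C9, and C9 bears O2, which holds an acetyl group through its carbonyl carbon C5. The right-hand side is also an open chain: N4 now bears the acetyl group, and C9 and O2 make up a formyl group on C3. The bond N4-C5 is new on the right-hand side, and O2-C5 is gone. The right-hand side has double bonds at C1-C3 and C9-O2, where the left-hand side has them at N4-C1 and C3-C9. The changed group sits on C3 on each side, so it stands on an atom whose bonds change, directly between C1 and C9. C3 is two bonds from N4, two bonds from O2 and three bonds from C5 on each side.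

The four reaction energies are electronic energies, computed at B3LYP-D3(BJ)/def2-SVP; structures are not part of the comparison: reactants and products are the gas-phase ones in both media; lower means further towards the negative; at 1.0 kcal/mol or less apart, two reaction energies are too close to call; either member's reaction energy is a difference between the reactant and the product, each at its lowest located minimum: right-hand side less left-hand side.

In the gas phase, -14.1 kcal/mol is computed as the reaction energy of the nitro member, -9.4 kcal/mol as that of the chloro member; the two differ by 4.7 kcal/mol, with the nitro member the lower.

The nitro member's reaction energy in a conductor-like polarizable continuum model of toluene amounts to -15.6 kcal/mol, the chloro member's to -9.7 kcal/mol: a difference of 5.9 kcal/mol, and the nitro member lies lower.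

Run the chloro member's reaction forwards and the nitro member's backwards, on paper: the energy of that exchange is the chloro member's reaction energy less the nitro member's.

Putting the conductor-like model of toluene in place of the gas phase shifts the nitro member's reaction energy by -1.5 kcal/mol and the chloro member's by -0.3 kcal/mol: the difference goes from +4.7 kcal/mol to +5.9 kcal/mol, a change of 1.2 kcal/mol.

Within the class (168 counted pairs from 147 reactions), signs aside, the median is 1.0 kcal/mol for a reaction energy's shift and 0.6 kcal/mol for a difference's change, and 1.2 kcal/mol bounds the change in eight pairs out of ten; 107 pairs can be ranked in the gas phase, and in the conductor-like model of toluene the ranking is unchanged in 95, reversed in none and lost, as too close, in 12; this pair is part of that count.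

For one more pair from the class, no correction is applied: the difference in the gas phase is taken over in the conductor-like model of toluene, and eight times out of ten that misses by 1.2 kcal/mol or less; the lower member stays the lower in 95 of 107 pairs that can be ranked; one reaction energy alone shifts by 1.0 kcal/mol in the median, more than the 0.6 kcal/mol of a difference but short of double; the counts compare one setting with the other and give no verdict on the continuum model.

The rule, applied to this pair, misses by 1.2 kcal/mol, within the 1.2 kcal/mol allowed; the nitro member stays the lower member, in the gas phase and in the conductor-like model of toluene.

How often such an estimate holds was counted on some computed cases of the class; for further cases it may hold less often.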